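Ethyl member: `CC[C:8]#[N+:2][CH2-:7].C1CO[CH:1]=[CH:4]C1>>CC[C:8]1=[N:2][CH2:7][C@@H:1]2OCCC[C@H:4]12`

Hydrogen member: `[CH:8]#[N+:2][CH2-:7].C1CO[CH:1]=[CH:4]C1>>C1CO[C@H:1]2[CH2:7][N:2]=[CH:8][C@H:4]2C1`

Each of the two reactions drawn here, read from left to right, is a 1,3-dipolar cycloaddition of a nitrile ylide to an alkene.

The alkene is the same in the ethyl member and the hydrogen member: a six-membered ring with one oxygen in it, where C1 carries that oxygen and is double-bonded to C4. The ylide frame is the same too: C8 is triple-bonded to N2, which bears the positive formal charge, and N2 is bonded to the methylene carbon C7, which bears the negative one. Two bonds form in both reactions: C8-C4 and C7-C1. None of the drawn bonds breaks. C4-C1 drops to a single bond. The triple bond of the ylide is drawn as a double bond in each product, and neither product carries formal charges. The one group that is changed sits on C8: an ethyl group in the ethyl member, a hydrogen atom in the hydrogen member. C8 is a reacting atom, the one that gains the bond to C4, and the varied group stands directly on it. Each product is bicyclic: a new five-membered ring holding one nitrogen, fused to the six-membered oxygen ring. C1 and C4 are the two atoms shared by the rings, and C8 is the imine carbon.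

All barriers here are electronic energies from one level, B3LYP-D3(BJ)/def2-SVP; which barrier is the lower is said only for gaps over 1.0 kcal/mol; no structure is optimised anew in the solvent model: the geometries are the gas-phase ones; for either member a barrier is the height above the separated molecules.

The barriers in the gas phase are 8.7 kcal/mol for the ethyl member and 11.3 kcal/mol for the hydrogen member; the ethyl member's is the lower by 2.6 kcal/mol.

In a conductor-like polarizable continuum model of acetonitrile one finds a barrier of 10.7 kcal/mol for the ethyl member and of 13.8 kcal/mol for the hydrogen member; between the two lies a gap of 3.1 kcal/mol, the ethyl member being the lower.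

Between the gas phase and the conductor-like model of acetonitrile the two barriers move by +2.0 kcal/mol (the ethyl member) and +2.5 kcal/mol (the hydrogen member): the gap (the hydrogen member's barrier less the ethyl member's) goes from +2.6 kcal/mol to +3.1 kcal/mol and so moves by 0.5 kcal/mol.

Taking the counted pairs of the class together, 128 pairs of 130 reactions, by size, the median move is 2.0 kcal/mol for a barrier and 0.5 kcal/mol for a gap, and eight gaps of ten move by 1.0 kcal/mol or less; 94 of the pairs have a gap that is called in the gas phase: in the conductor-like model of acetonitrile the order is kept in 87 of these, turned round in none and too close to call in 7; this pair is one of those counted.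

Should a further pair of this class come up, carry the gap over from the gas phase to the conductor-like model of acetonitrile unchanged and allow 1.0 kcal/mol, which covers eight cases of ten; a single barrier is another matter: its median move, 2.0 kcal/mol, is at least twice the gap's, 0.5 kcal/mol; the 1.0 kcal/mol comes from the spread of the gaps' moves and says nothing of the error of the continuum model.

This pair's gap moves by 0.5 kcal/mol, within the allowance of 1.0 kcal/mol; the order of the two holds, with the ethyl member the lower in the gas phase as in the conductor-like model of acetonitrile.

How often such an estimate holds was counted on some computed cases of the class; for further cases it may hold less often.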